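Start with the groups, read straight off the drawing: `COC(=O)[C:1](/[CH:6]=[N:7]/C)=[N+:8]=[N-:5]>>COC(=O)[c:1]1[cH:6][n:7](C)[n:5][n:8]1`. On the left, C1 carries the methyl ester group through the ester's carbonyl carbon, is double-bonded to N8 of the diazo unit, and is singly bonded to C6. C6 carries one hydrogen and is double-bonded to N7. N7 bears a methyl group. N8 has the formal plus charge. N5, the terminal nitrogen of the diazo unit, has the formal minus charge and bears no substituent. So the reacting atoms make an open chain of five, N5, N8, C1, C6, N7, with the ester group on the middle atom and the methyl group on the N7 end. The step drawn here, read from left to right, is a ring closure of an alpha-diazoimine to a 1,2,3-triazole.

Note for later: the two ends of that chain are the atoms that meet. N7-N5 forms, and it is the one new bond of the step. As drawn, no bond is cut: N5, N8, C1, C6 and N7 stay linked in the same sequence, and the new bond closes them up. The product has a five-membered ring of two carbons and three nitrogens, and it is drawn with no formal charges.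

Three other bonds change as well. Writing the product with alternating bonds, C6-C1 gains double-bond character, and N7-C6 and C1-N8 each drop to a single bond. N8-N5 is a double bond in the diazo unit as drawn, and in the product written that way it stays double, as a ring bond between two ring nitrogens, with N8 joined to C1 and N5 joined to N7.

Walking round the product ring gives C1, C6, N7, N5, N8, and back to C1. The groups keep their atoms: the methyl ester group on C1, the hydrogen on C6, the methyl group on N7. N5 and N8 carry no substituent and are bonded to each other. Of the two atoms of the new bond, N7 bears the methyl group and N5 bears nothing. The ester group stands on neither of them: it sits on C1, which is bonded to C6, and C6 is bonded to N7.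

At B3LYP-D3(BJ)/def2-SVP in the gas phase: electronic energies, counted from the minimum at the reactant end of the path; a bond's progress is the share made of its change in Wiberg bond order between the path's two ends. 7.4 kcal/mol is the barrier, -17.4 kcal/mol the reaction energy. The saddle point has N7-N5 at 2.26 Å (bond order 0.31). The forming bond has come 22% of its way at the saddle point; the 54 steps of its class computed alike show a median of 20%, eight of ten between 16% and 23%: this step lies at the upper edge of that span. Halved at the median of their reaction energies, -22.4 kcal/mol, these steps show a median of 19% at the saddle points of the more downhill half and of 21% in the other half: in this class the bonds have come less far at the saddle points of the more downhill steps; this step is of the less downhill half. Over 87 classes computed alike the classes' saddle points lie at a median of 27% in the most downhill third of the classes, by their median reaction energies (-107.9 kcal/mol to -31.5 kcal/mol), of 39% in the middle third and of 51% in the third at the uphill end (-9.5 kcal/mol to +39.7 kcal/mol); this step's class, at -22.4 kcal/mol, stands in the middle third; for related steps textbooks know this direction, the more downhill the earlier the saddle point, as the Hammond postulate.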